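The forecaster could see the structures, the bonds that change, the level and the medium; it could see no number of the calculation. The step as drawn is `CC(C)/[CH:5]=[S+:9]/[O-:6].C1CC1[CH:3]=[CH2:4]>>CC(C)[C@H:5]1[S:9][O:6][C@H:3](C2CC2)[CH2:4]1`.

The step drawn here, read from left to right, is a 1,3-dipolar cycloaddition of a sulfine (a thiocarbonyl oxide) to an alkene.

Partner A is `CC(C)/[CH:5]=[S+:9]/[O-:6]`, which bears C5, O6 and S9, and partner B is `[CH2:4]=[CH:3]C1CC1`, which bears C3 and C4. In partner A, S9 stands between C5 and O6, with a formal positive charge on S9 and a formal negative charge on O6. C5 carries the isopropyl group. C3 carries the cyclopropyl group, and C4 is the terminal methylene end of the alkene. Two new bonds form, C5-C4 and O6-C3. The product has a five-membered ring of C5, S9, O6, C3 and C4. C5-S9 and C4-C3 are drawn double in the partners and drop to single bonds in the product.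

What should the barrier be? The forecaster reasoned that an alkene with no activating group would be a weak partner for this dipole. It reasoned that the barrier from the complex would also have to pay for tightening into a cyclic transition state.

Which bond should stand shorter at the transition state? The forecaster pictured C5 as the nucleophilic end of the dipole (probably a mistake, as in a sulfine that end is usually the oxygen) and C4 as the natural site of attack. It thought the cyclopropyl group on C3 would stabilize positive character developing there. It expected C5-C4 to be considerably developed at the transition state and O6-C3 to stay long. The forecaster expected O6 to be only beginning to engage C3.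

Where should the transition state lie between reactants and product? The forecaster concluded that it would be central.

How does the path run? The path runs in one stage. The reacting atoms at the transition state form a ring of five atoms, and the arrangement is exo. The calculation locates this saddle point with a single imaginary frequency of 371i cm-1.

How high is the climb? Energies are given in free energy (harmonic, 1 atm) at M06-2X/def2-TZVP//B3LYP-D3(BJ)/def2-SVP in the gas phase, unless something else is named, and a barrier is counted from the complex of the two partners. The calculation puts this step at a barrier of 26.0 kcal/mol in free energy (harmonic, 1 atm) above the complex of the two partners at M06-2X/def2-TZVP//B3LYP-D3(BJ)/def2-SVP in the gas phase. The blind forecast of 25.0 kcal/mol for the barrier in free energy (harmonic, 1 atm) above the complex of the two partners at M06-2X/def2-TZVP//B3LYP-D3(BJ)/def2-SVP in the gas phase was 1.0 kcal/mol too low, which counts as a hit. The step as a whole carries a reaction energy in free energy (harmonic, 1 atm) between the minima at the two ends of the path at M06-2X/def2-TZVP//B3LYP-D3(BJ)/def2-SVP in the gas phase that comes to -25.1 kcal/mol.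

How long are the two new bonds at the saddle point? The optimised structure has a C5-C4 distance of 2.11 Å at the transition state. The forecast of 2.15 Å for C5-C4 was 0.04 Å too long, which counts as a hit. The same structure has an O6-C3 distance of 2.36 Å. The forecast of 2.50 Å for O6-C3 was 0.14 Å too long, which counts as a hit. The ring of the product has a C5-C4 distance of 1.54 Å at the product end of the path and an O6-C3 distance of 1.43 Å.

What do the frontier orbitals of the separate partners look like? Partner A has the HOMO of partner A at -6.7 eV at B3LYP-D3(BJ)/def2-SVP and the LUMO of partner A at -1.9 eV at B3LYP-D3(BJ)/def2-SVP. Partner B has the HOMO of partner B at -6.6 eV at B3LYP-D3(BJ)/def2-SVP and the LUMO of partner B at 0.4 eV at B3LYP-D3(BJ)/def2-SVP. The gap from the HOMO of partner A to the LUMO of partner B at B3LYP-D3(BJ)/def2-SVP, 7.0 eV, is larger than the gap from the HOMO of partner B to the LUMO of partner A at B3LYP-D3(BJ)/def2-SVP, 4.6 eV.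

Does charge pass between the partners at the saddle point? Charges are IAO charges and bond orders are Wiberg bond orders in the IAO basis, at B3LYP-D3(BJ)/def2-SVP. Partner A has taken up 0.14 e of charge at the transition state, and partner B has given up 0.14 e of charge at the transition state.

What remains is the look of the transition state. Within the forming ring, the saddle point shows a C5-C4 bond order of 0.44 at the transition state and an O6-C3 bond order of 0.25. Within the partners it shows a C5-S9 bond order of 1.27, a C4-C3 bond order of 1.49 and an S9-O6 bond order of 1.14. Of the stretching of the two forming bonds in the imaginary mode, C5-C4 makes up 70%. C5-C4 has covered 44% of the way to its product bond order at the transition state, and O6-C3 has covered 26% of the way to its product bond order. The two forming bonds have made 35% of their change in bond order on average. The blind forecast that the transition state would be central does not hold: the transition state is early.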